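`O=CC1CC[C:7](=[O+:1][O-:4])CC1`

What changes at C7, O1 and O4 in the step `O=CC1CC[C:7](=[O+:1][O-:4])CC1>>O=CC1CC[C:7]2(CC1)[O:1][O:4]2`, and how high is its barrier? C7 is a member of a six-membered carbocycle, and the two ring atoms next to it are methylene carbons; its one partner outside the ring is O1, joined by a double bond. O1 bears the formal positive charge and is joined to O4, the terminal oxygen, which bears the formal negative charge. The step drawn here, read from left to right, is a closure of a carbonyl oxide to a dioxirane. The formyl group stands on the ring carbon opposite C7, three bonds away along either arc of the ring. The reacting unit of the reactant is an open chain of three atoms, C7, O1 and O4. In the step, C7-O4 forms between the carbon and the terminal oxygen, and C7-O1 drops to a single bond. The product `O=CC1CC[C:7]2(CC1)[O:1][O:4]2` has a new three-membered ring of C7, O1 and O4, which shares C7 with the six-membered ring; C7 now bears two oxygens and two ring carbons, and both oxygens are neutral as drawn. The two barriers are taken from the reactant at its lowest located minimum; one level serves throughout, B3LYP-D3(BJ)/def2-SVP in the gas phase, for geometries and harmonic frequencies too; in this class one molecule passes through the saddle point. Vibrations keep half a quantum each even at absolute zero: the zero-point energy; its change on the way to the saddle point goes into the barrier. A barrier of 21.7 kcal/mol with zero-point energy stands beside this step's electronic barrier of 22.5 kcal/mol: the correction is -0.8 kcal/mol. Four in five of 32 counted steps of the class show a correction from -1.4 kcal/mol to -0.7 kcal/mol, median -0.9 kcal/mol; this step's correction lies inside that range. Taking 0.9 kcal/mol off the electronic barrier of each of these steps gave the one with zero-point energy to within 0.5 kcal/mol in at least four cases in five: the margin to keep. On this step the rule predicts 21.6 kcal/mol, the calculation finds 21.7 kcal/mol, 0.1 kcal/mol away, inside the margin.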